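`C[CH-:4]/[NH+:2]=[N:5]\O.C[CH3:3]`

Note to self: start from the drawing. A methyl group and one hydrogen sit on C4, which carries the formal negative charge; next to it stands N2, with one hydrogen and the formal positive charge; N5, double-bonded to N2, bears a hydroxyl group; and the partner is plain ethane, where C3 carries a methyl group and three hydrogens, H3 among them: `C[CH-:4]/[NH+:2]=[N:5]\O.C[CH3:3]>>C[CH:4]([NH:2][NH:5]O)[CH2:3]C`. The steps of one class all share one pattern of changing bonds between the same elements; in this step a carbon-carbon bond forms, a hydrogen-nitrogen bond forms, a carbon-hydrogen bond breaks and a nitrogen-nitrogen double bond becomes a single bond; the members are steps that start from two molecules, taken from a public data set and computed anew. The sorting looks at the changing bonds and at which of them share an atom, at nothing beyond in the molecules; the members hold up to 9 non-hydrogen atoms.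

Reading the two molecules: `C[CH-:4]/[NH+:2]=[N:5]\O` is an open chain of five heavy atoms, with its two opposite formal charges on neighbouring atoms, so it is neutral overall. Ethane has no charge and no atom other than carbon and hydrogen, and its two carbons are alike as drawn. The reacting atoms of the chain are C4 and N5, with N2 between them. On the ethane side, C3-H3 breaks, and the two fragments of that bond end up on different atoms. C4 has three neighbours as drawn, and C4-C3 forms as its fourth. N5 has two neighbours as drawn, N2 and the oxygen, and N5-H3 forms as its third. The product, `C[CH2:3][CH:4](C)[NH:2][NH:5]O`, has no formal charge anywhere; new in it are the ethyl group on C4 and the extra hydrogen on N5.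

The geometries come from B3LYP-D3(BJ)/def2-SVP; the barriers, electronic energies in the gas phase, count from the separated molecules. The barrier of this step: 48.2 kcal/mol at M06-2X/def2-TZVP; 47.3 kcal/mol at ωB97M-V/def2-TZVP; the move, -0.9 kcal/mol. The 44 steps of its class computed alike show -0.9 kcal/mol in the median for that change, eight of ten between -1.4 kcal/mol and -0.1 kcal/mol: this step lies inside that span. Take the barrier at M06-2X/def2-TZVP of a next step computed alike and add the median of its class; the barrier at ωB97M-V/def2-TZVP should lie within 0.8 kcal/mol of that: it held in eight of ten or more of these steps. Taken as it is, this step's barrier at M06-2X/def2-TZVP misses the one at ωB97M-V/def2-TZVP by 0.9 kcal/mol; the class's median added gives a sum of 47.3 kcal/mol, 0.0 kcal/mol away: within the allowance. The 44 steps counted include this step.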